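Start with what the drawing of `N/[CH:6]=[C:7](/O)C[C:4](=O)[OH:1]` shows. C6 is an alkene carbon that carries an amino group and one hydrogen. Its partner in the double bond, C7, carries a hydroxyl group and a methylene group. That methylene leads on to C4, the carbon of a carboxylic acid, and O1 is the hydroxyl oxygen of that acid.

The product is `N[CH:6]([OH:1])[C:7]1(O)C[C:4]1=O`. Here C4 is joined to C7, and with the methylene between them a three-membered carbon ring has closed, with C4 as its ketone carbon. O1 has left the acid carbon and now sits on C6 as a hydroxyl group, next to the amino group. Reading the changes bond by bond: C4-C7 forms, C6-O1 forms, C4-O1 breaks, and C7-C6 drops to a single bond. In effect the acid has been split across the alkene, its acyl carbon going to one end and its hydroxyl group to the other. At the saddle point the four reacting atoms C4, O1, C6 and C7 make up a ring of four atoms.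

A chemist who wants to judge such a step asks two things. How high is the climb to that saddle point? And how much does the answer depend on the level at which the energy is taken? For the bookkeeping, energies are given in electronic energy at B3LYP-D3(BJ)/def2-SVP in the gas phase, unless something else is named, and a barrier is counted from the minimum at the reactant end of the path. The saddle point and the minima on both sides of it were optimised at that level, and every other level is a single point on those geometries.

For the climb the calculation gives an 81.3 kcal/mol barrier in electronic energy above the minimum at the reactant end of the path at B3LYP-D3(BJ)/def2-SVP in the gas phase. For the change from one end of the path to the other it gives a reaction energy of 42.3 kcal/mol in electronic energy between the minima at the two ends of the path at B3LYP-D3(BJ)/def2-SVP in the gas phase.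

Now the other levels, beginning with the one whose name stands closest to the geometry's own. There the calculation gives an 81.5 kcal/mol barrier in electronic energy above the minimum at the reactant end of the path at B3LYP/def2-SVP//B3LYP-D3(BJ)/def2-SVP in the gas phase. As for the shift, set against B3LYP-D3(BJ)/def2-SVP, B3LYP/def2-SVP//B3LYP-D3(BJ)/def2-SVP moves the barrier, counted from the minimum at the reactant end of the path, by 0.2 kcal/mol, which counts as about the same, both in electronic energy in the gas phase. The end-to-end figure comes out as a reaction energy of 42.3 kcal/mol in electronic energy between the minima at the two ends of the path at B3LYP/def2-SVP//B3LYP-D3(BJ)/def2-SVP in the gas phase.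

Next come the two levels with the other basis set. One of them yields an 83.9 kcal/mol barrier in electronic energy above the minimum at the reactant end of the path at M06-2X/def2-TZVP//B3LYP-D3(BJ)/def2-SVP in the gas phase, along with a reaction energy of 39.7 kcal/mol in electronic energy between the minima at the two ends of the path at M06-2X/def2-TZVP//B3LYP-D3(BJ)/def2-SVP in the gas phase. Set against B3LYP-D3(BJ)/def2-SVP, M06-2X/def2-TZVP//B3LYP-D3(BJ)/def2-SVP raises the barrier, counted from the minimum at the reactant end of the path, by 2.6 kcal/mol, both in electronic energy in the gas phase.

What does the remaining level make of the same saddle point? The calculation gives an 81.4 kcal/mol barrier in electronic energy above the minimum at the reactant end of the path at ωB97M-V/def2-TZVP//B3LYP-D3(BJ)/def2-SVP in the gas phase. Between the two ends it finds a reaction energy of 40.0 kcal/mol in electronic energy between the minima at the two ends of the path at ωB97M-V/def2-TZVP//B3LYP-D3(BJ)/def2-SVP in the gas phase. For the barrier, set against B3LYP-D3(BJ)/def2-SVP, ωB97M-V/def2-TZVP//B3LYP-D3(BJ)/def2-SVP moves the barrier, counted from the minimum at the reactant end of the path, by 0.1 kcal/mol, which counts as about the same, both in electronic energy in the gas phase.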